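Start at the reactant end of the path, where nothing has yet changed. The molecule is `N[c:4]1[c:3](O)[cH:6][nH][c:8]1O`, a ring of five atoms: four carbons and one nitrogen that carries a hydrogen. C4 bears the amino group, C3 and C8 each bear a hydroxyl group, and C6 bears a hydrogen. C6 and C8 are the two carbons bonded to the ring nitrogen, and there is no bond between them.

The product is `N[C:4]1=[C:3](O)[CH:6]2N[C:8]12O`. What has to happen to get there can be read from the two drawings. C8-C6 forms, across the ring. With the nitrogen that already joins both carbons, this new bond closes a ring of three atoms, and on its other side C8, C4, C3 and C6 make a ring of four. In the product drawing C3-C4 is the one double bond that remains among the carbons.

That leaves several things open. How close do C6 and C8 stand at a given place on the path, and what is the bond between them worth there? Where does the transition state lie? Do the changes come in one stage or in several? How high is the climb?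

A sceptic first wants the terms fixed. In what follows, by bond order is meant the Wiberg bond order in the IAO basis, by charge the IAO charge. For the energies, barriers are counted from the minimum at the reactant end of the path; unless something else is named they are given in electronic energy, in the gas phase, at B3LYP-D3(BJ)/def2-SVP.

Now walk along the path. The thing to watch in the molecule is the distance between C6 and C8, the two neighbours of the nitrogen. The calculation gives a first look: at 26% of the stretch of the path in which the bonds change the electronic energy at B3LYP-D3(BJ)/def2-SVP in the gas phase is 85.6 kcal/mol above the minimum at the reactant end of the path, with C8-C6 at 1.99 Å (bond order 0.36).

What needs to be known next is where the saddle point stands. By the calculation, the transition state lies at 45% of the stretch of the path in which the bonds change. How does that compare with the progress of the new bond? Here C8-C6 is half changed at 44% of that stretch. As a verdict on position, judged by how far the bond changes have come, the transition state is central. On the question of stages, along the path the bonds change in one stage.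

How high is the top? The calculation gives an 86.8 kcal/mol barrier in electronic energy above the minimum at the reactant end of the path at B3LYP-D3(BJ)/def2-SVP in the gas phase. Does one method alone carry that number? On the same geometries a second method gives an 82.8 kcal/mol barrier in electronic energy above the minimum at the reactant end of the path at ωB97M-V/def2-TZVP//B3LYP-D3(BJ)/def2-SVP in the gas phase.

What remains is the product side of the saddle point. Look again at C6 and C8, now close to the end of the stretch, and ask what the three-atom ring has become and where the energy stands: at 95% of the stretch of the path in which the bonds change the electronic energy at B3LYP-D3(BJ)/def2-SVP in the gas phase is 77.4 kcal/mol above the minimum at the reactant end of the path, with C8-C6 at 1.54 Å (bond order 0.86).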